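Which bonds have to be made and which broken in `C[C:9](C)=[O+:8][O-:5].CCCC[NH2:3]>>CCCC[NH:3][C:9](C)(C)[O:8][OH:5]`?

As drawn, from left to right, this step is an addition of an N-H bond across a carbonyl oxide.

Two bonds have to be made, C9-N3 and O5-H3, and one has to be broken, N3-H3. The left side holds two molecules. One is the carbonyl oxide `C[C:9](C)=[O+:8][O-:5]`, a chain of three heavy atoms, C9, O8 and O5, drawn with a double bond between C9 and O8, a formal positive charge on O8 and a formal negative charge on the terminal O5. The other is butylamine `CCCC[NH2:3]`, a primary amine whose nitrogen N3 carries a butyl chain and two hydrogens, one of them H3. The right side holds a single molecule, `CCCC[NH:3][C:9](C)(C)[O:8][OH:5]`. The two atoms of the broken N3-H3 bond end up on opposite ends of the carbonyl oxide chain: N3 on C9, the former H3 on O5. The new C9-N3 bond stands at a carbon that carries two methyl groups, and that carbon now has four single bonds. The new O5-H3 bond makes the terminal oxygen the end of a hydroperoxide. C9-O8 drops to a single bond, and the product is drawn with no formal charges. N3 is a secondary amine nitrogen on the right, with one hydrogen.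

The class is one in which two molecules become one; the geometries, the harmonic frequencies and the energies all come from one level, B3LYP-D3(BJ)/def2-SVP in the gas phase; a reaction energy here is the product side's energy less the reactant side's, taken between the separate, relaxed molecules of the two sides; the free energies refer to 298.15 K and to ideal gases at 1 atm each; by the entropy term is meant minus the temperature times the step's change of entropy: plus where entropy falls, minus where it rises.

In electronic energy the reaction energy is -43.6 kcal/mol, in free energy -27.5 kcal/mol: this step's correction comes to +16.1 kcal/mol.

The entropy term alone comes to +13.3 kcal/mol: the product is one molecule where two moved and turned freely, and that motion is now vibration; what is left of the correction, +2.8 kcal/mol, is zero-point energy and thermal enthalpy.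

Taking every class together, over 30,148 computed steps in which two molecules become one, none larger than 28 non-hydrogen atoms, the corrections centre on a median of +18.1 kcal/mol, with four in five between +16.0 kcal/mol and +19.8 kcal/mol; where no class is known, the rule by the count of molecules serves: add 18.1 kcal/mol to the electronic reaction energy and keep a margin of 2.1 kcal/mol. That margin comes from the classes counted, most of them cycloadditions, and does not hold for every class: many steps that join two molecules add only about 15 kcal/mol.

Taken by itself, this class has 41 counted steps with a median correction of +15.8 kcal/mol, and +13.9 kcal/mol to +17.2 kcal/mol holds four in five; this step's own correction lies inside that range.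

The class's rule gives a further step's reaction energy in free energy as its electronic reaction energy plus 15.8 kcal/mol, and its margin is 1.9 kcal/mol, that range's farthest reach from its median, which covers at least four in five of the counted steps; the margins told here describe the correction's spread, not the reaction energy's accuracy.

This step by the count of molecules: -25.5 kcal/mol, against -27.5 kcal/mol from the calculation, a gap of 2.0 kcal/mol, inside the count's margin of 2.1 kcal/mol.

By the class's median, -43.6 kcal/mol plus 15.8 kcal/mol, the estimate for this step is -27.8 kcal/mol: a gap of 0.3 kcal/mol to the computed -27.5 kcal/mol, inside the class's margin of 1.9 kcal/mol; here the class's rule comes nearer.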